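`[H]/N=[CH:7]/[C:8](N)(O)[CH:2]=O`

Four atoms make up the ring in which the bonds change at the saddle point: C7, C8, C2 and H7. In the reactant `[H]/N=[CH:7]/[C:8](N)(O)[CH:2]=O` three of its edges are already bonds. C7 is the imine carbon and carries H7. C8 is the neighbouring carbon, which bears an amino group, a hydroxyl group and the aldehyde carbon C2. The fourth edge, between C2 and H7, is open in the reactant.

The products are `N=[C:7]=[C:8](N)O` and `O=[CH2:2]`. Reading from one side of the reaction to the other gives the list of changes. C2-H7 forms, so the aldehyde carbon leaves with two hydrogens as a separate carbonyl molecule. C7-H7 breaks, and C7 keeps its double bond to nitrogen. C8-C2 breaks, which detaches the aldehyde carbon from the rest of the skeleton. C8-C7 rises to a double bond, so that C7 ends with double bonds on both sides, while C8 keeps its amino and hydroxyl groups. One molecule becomes two, and the hydrogen travels across the ring from C7 to C2.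

Two questions are open. How high is the barrier for this hydrogen shift with cleavage of the carbon skeleton? And how much does that number move when the energies of the same stationary points are evaluated by other functionals and another basis set?

The convention comes in here: the level is B3LYP-D3(BJ)/def2-SVP in the gas phase and the energies are given in electronic energy, unless something else is named; a barrier is counted from the minimum at the reactant end of the path. The geometry's own level yields a 69.7 kcal/mol barrier in electronic energy above the minimum at the reactant end of the path at B3LYP-D3(BJ)/def2-SVP in the gas phase. The other levels are single points on the optimised structures, taken here one functional after another. Removing the dispersion correction leaves a 69.4 kcal/mol barrier in electronic energy above the minimum at the reactant end of the path at B3LYP/def2-SVP//B3LYP-D3(BJ)/def2-SVP in the gas phase. The next functional, with the triple-zeta basis set, gives a 76.0 kcal/mol barrier in electronic energy above the minimum at the reactant end of the path at M06-2X/def2-TZVP//B3LYP-D3(BJ)/def2-SVP in the gas phase. The third functional, in that same basis set, gives a 75.7 kcal/mol barrier in electronic energy above the minimum at the reactant end of the path at ωB97M-V/def2-TZVP//B3LYP-D3(BJ)/def2-SVP in the gas phase.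

What separates the two ends of the path? The calculation gives a reaction energy of 37.9 kcal/mol in electronic energy between the minima at the two ends of the path at B3LYP-D3(BJ)/def2-SVP in the gas phase. The uncorrected functional gives a reaction energy of 37.5 kcal/mol in electronic energy between the minima at the two ends of the path at B3LYP/def2-SVP//B3LYP-D3(BJ)/def2-SVP in the gas phase. Then comes a reaction energy of 39.7 kcal/mol in electronic energy between the minima at the two ends of the path at M06-2X/def2-TZVP//B3LYP-D3(BJ)/def2-SVP in the gas phase. The series closes with a reaction energy of 41.9 kcal/mol in electronic energy between the minima at the two ends of the path at ωB97M-V/def2-TZVP//B3LYP-D3(BJ)/def2-SVP in the gas phase.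

Now the shifts of the barrier against the level of the geometry, in the same order. For the dispersion correction, the calculation shows that at B3LYP-D3(BJ)/def2-SVP, in electronic energy, the D3(BJ) dispersion term moves the barrier, counted from the minimum at the reactant end of the path, by 0.3 kcal/mol, which counts as about the same. For the second functional, going from B3LYP-D3(BJ)/def2-SVP to M06-2X/def2-TZVP//B3LYP-D3(BJ)/def2-SVP, in electronic energy in the gas phase, raises the barrier, counted from the minimum at the reactant end of the path, by 6.3 kcal/mol. For the third, going from B3LYP-D3(BJ)/def2-SVP to ωB97M-V/def2-TZVP//B3LYP-D3(BJ)/def2-SVP, in electronic energy in the gas phase, raises the barrier, counted from the minimum at the reactant end of the path, by 6.0 kcal/mol.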